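Bonds to make and break, by label, in `N#C[C:1]#[N+:7][O-:5].CC(=O)O[CH:3]=[C:6](C)C>>CC(=O)O[C@H:3]1[O:5][N:7]=[C:1](C#N)[C:6]1(C)C`: C1-C6 and O5-C3 form, while C1-N7, C6-C3 and N7-O5 stay as bonds between the same atoms. The step drawn here, read from left to right, is a 1,3-dipolar cycloaddition of a nitrile oxide to an alkene.

In the nitrile oxide, C1 carries a cyano group and is triply bonded to N7. N7 carries the formal positive charge and is singly bonded to O5, which carries the formal negative charge. The alkene has its double bond between C6 and C3. C3 bears one hydrogen and the oxygen of an acetoxy group; C6 bears two methyl groups and no hydrogen. So the two ends of the alkene are distinct as drawn: C1 meets C6, the end with the two methyl groups, and O5 meets C3, the end with the acetoxy oxygen.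

C1-N7 drops to a double bond. C6-C3 drops to a single bond. N7-O5 is drawn single on both sides of the arrow. The bonds inside the cyano group, the acetoxy group and the methyl groups stay as drawn. At the saddle point the reacting atoms C1, N7, O5, C3 and C6 form a ring of five atoms.

The product has a new ring of five atoms, and the formal charges on N7 and O5 are gone. C1 now bears the cyano group, N7 through a double bond, and C6. C6 has four carbon neighbours. C3 bears its hydrogen, the acetoxy oxygen, O5 and C6, and is drawn as a stereocentre.

Geometries from B3LYP-D3(BJ)/def2-SVP; on them electronic energies in the gas phase, barriers from the separated molecules. Between B3LYP-D3(BJ)/def2-SVP and B3LYP-D3(BJ)/def2-TZVP this step's barrier moves by +1.9 kcal/mol: from 9.5 kcal/mol to 11.4 kcal/mol. The 1,453 steps of its class computed alike show +2.9 kcal/mol in the median for that change, eight of ten between +2.1 kcal/mol and +4.0 kcal/mol: this step lies under the lower end of that span. Add the class's median to a barrier at B3LYP-D3(BJ)/def2-SVP: in eight of ten or more of these steps the sum lay within 1.1 kcal/mol of the barrier at B3LYP-D3(BJ)/def2-TZVP; on a next step of the class allow for as much. Held against this step: the sum, 12.4 kcal/mol, lies 1.0 kcal/mol from the barrier at B3LYP-D3(BJ)/def2-TZVP, 11.4 kcal/mol: inside the allowance.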